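Which bonds must be made and broken in `[N-:8]=[N+:6]=[O:2].CCC/[CH:1]=[CH:5]\C>>CCC[C@@H:1]1[O:2][N:6]=[N:8][C@@H:5]1C`, and where does this step stand in its class? The step drawn here, read from left to right, is a 1,3-dipolar cycloaddition of nitrous oxide to an alkene. O2-C1 and N8-C5 are the two new bonds; O2-N6 and C1-C5 each drop to a single bond, and no atom leaves its partner. On the left, `[N-:8]=[N+:6]=[O:2]` is a chain of three atoms, N8, N6 and O2, with a formal positive charge on N6 in the middle and a formal negative charge on N8 at the end. The other molecule, `CCC/[CH:1]=[CH:5]\C`, is an open-chain alkene whose double bond joins C1 and C5; C1 bears a propyl group and one hydrogen, C5 a methyl group and one hydrogen, and the two groups stand cis. On the right, `CCC[C@@H:1]1[O:2][N:6]=[N:8][C@@H:5]1C` is a single molecule free of formal charges, with a five-membered ring of O2, N6, N8, C5 and C1, a double bond between N6 and N8, and a defined configuration at C1 and C5. The geometries come from B3LYP-D3(BJ)/def2-SVP and stay the same at both levels; the energies are electronic, in the gas phase; by reaction energy is meant the difference between the separate, relaxed molecules of the two sides. The reaction energy of this step is -12.3 kcal/mol at M06-2X/def2-TZVP, -14.4 kcal/mol at ωB97M-V/def2-TZVP, a shift of -2.1 kcal/mol. For this class (284 counted steps), the median shift is -2.3 kcal/mol, with eight of ten between -2.9 kcal/mol and -1.8 kcal/mol; this step is among those counted and lies inside that span. With a further step of this class in hand, the reaction energy at ωB97M-V/def2-TZVP is estimated as the one at M06-2X/def2-TZVP less 2.3 kcal/mol; 0.6 kcal/mol is the margin, as far as that span reaches from the median; the margin tells how well the one level can stand in for the other in this class, not how accurate either is. On this step: -12.3 kcal/mol less 2.3 kcal/mol gives -14.6 kcal/mol; the value computed at ωB97M-V/def2-TZVP is -14.4 kcal/mol; the two values lie 0.2 kcal/mol apart, inside the margin; without the median shift the two values lie 2.1 kcal/mol apart.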